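`c1cc[c:2]([c:11](-[c:1]2[c:3]([nH]c3c(cc(c(OC)c3)Cl)[c:4]2=[O:10])[CH3:6])[cH:7]1)[O:8][C:5](F)(F)F`

This molecule holds two ring systems: a fused pair of six-membered rings and a separate benzene ring, joined by one single bond from C1 of the fused pair to C11 of the benzene ring, `c1cc[c:2]([c:11](-[c:1]2[c:3]([nH]c3c(cc(c(OC)c3)Cl)[c:4]2=[O:10])[CH3:6])[cH:7]1)[O:8][C:5](F)(F)F`. In the ring of the fused pair that contains C1, a nitrogen bearing a hydrogen sits next to C3, and C4 is a carbonyl carbon; both of these atoms also connect onward to the fusion carbons. The outer ring of the fused pair carries a methoxy group and a chlorine on neighbouring carbons, both remote from the single bond. The energies and geometries stem from OrbMol v2 (a neural network potential). Start and end share this drawing, and every bond stays in place throughout. The step is a turn about the bond that joins two aromatic rings, through the flat form. Of the four atoms beside the axis, C3 bears a methyl group, C4 bears a carbonyl oxygen, C2 bears an ether oxygen and C7 bears a hydrogen. Going through the plane brings C3 past C7 and C4 past C2. The hydrogen H6 belongs to the methyl group on C3, H7 sits on C7, O10 is the carbonyl oxygen, and O8 links C2 to C5, a carbon with three fluorines.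

The drawing leaves several matters open. How far from the plane do the two ring systems stand at each end of the step, and how far at the top? How tightly do H6 and H7 meet, and how tightly do O10 and O8? Does the angle at C1 open during the passage? Does the ether chain on C2 stay put while the rings pass? What does the passage cost, and do the two ends differ in energy?

At the transition state the twist about C1-C11 comes to 5°; it is about 70° before the turn and about 65° after the turn. At the transition state the torsion C3-C1-C11-C2 comes to 177°. At the saddle point, where C3 meets C7, H6···H7 is down to 2.03 Å. Where C4 passes C2, O10···O8 closes to 2.54 Å at the transition state. The angle C4-C1-C11 is 117° before the turn, 124° in the transition structure and 117° after the turn. The group joined through C2-O8 turns as well. The potential was fitted to ωB97M-V/def2-TZVPD. The energies belong to the same three points. Counting starts at the first minimum, with gas-phase electronic energy. The path crosses a saddle point 24.5 kcal/mol above the start. The barrier comes from a single initial conformer. End minus start is 0.9 kcal/mol, too little to call one the lower. A second flat form, C3 beside C2, was left out.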